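`C[C@H:1]1[CH2:4][C:6](c2ccc(C(F)(F)F)cc2)=[N:5]1`

Look at the four-membered ring in front of you and read it atom by atom. C1 carries a methyl group and one hydrogen, and it is a stereocentre as drawn. C4 is the ring methylene. C6 carries a phenyl ring with a trifluoromethyl group in the para position. N5 is joined to C6 by the double bond and to C1 by a single bond. Here is the reaction as drawn: `C[C@H:1]1[CH2:4][C:6](c2ccc(C(F)(F)F)cc2)=[N:5]1>>C/[CH:1]=[N:5]/[C:6](c1ccc(C(F)(F)F)cc1)=[CH2:4]`. What has to change? C4-C1 breaks. C4-C6 rises to a double bond, N5-C1 rises to a double bond, and C6-N5 drops to a single bond. The product is an open chain, with a methylene end on C6 and the methyl group still on C1. As drawn, from left to right, this step is a four-electron ring opening of a 1-azetine.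

Now, what do we mean when we say "the barrier" of this step? How high is it? From which point is it counted? What becomes of the number when the level of theory changes? And where does the step end in energy? Let us take these in turn.

For this step, unless something else is named, an energy here is an electronic energy at ωB97M-V/def2-TZVP on geometries from B3LYP-D3(BJ)/def2-SVP in the gas phase, and a barrier is counted from the reactant at its lowest located minimum. On that footing the ring opening has a barrier of 34.8 kcal/mol in electronic energy above the reactant at its lowest located minimum at ωB97M-V/def2-TZVP//B3LYP-D3(BJ)/def2-SVP in the gas phase.

What about the starting point? One molecule reacts here, alone. Is there a second place to count from? There is, because the path itself begins in a minimum. Counted from there, the same saddle point has a barrier of 34.8 kcal/mol in electronic energy above the minimum at the reactant end of the path at ωB97M-V/def2-TZVP//B3LYP-D3(BJ)/def2-SVP in the gas phase.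

Next, the level of theory. What happens if you leave the structures alone and change only the method behind the energy? Keeping the structures of the saddle point and of the minima on both sides as B3LYP-D3(BJ)/def2-SVP gave them, the barrier in electronic energy above the reactant at its lowest located minimum in the gas phase is 32.0 kcal/mol at B3LYP-D3(BJ)/def2-SVP, 30.4 kcal/mol at B3LYP-D3(BJ)/def2-TZVP, 34.6 kcal/mol at M06-2X/6-311+G(d,p) and 34.8 kcal/mol at ωB97M-V/def2-TZVP. Which way does each shift go, taken from the level that produced the geometries? Set against B3LYP-D3(BJ)/def2-SVP, B3LYP-D3(BJ)/def2-TZVP//B3LYP-D3(BJ)/def2-SVP lowers the barrier, counted from the reactant at its lowest located minimum, by 1.5 kcal/mol, both in electronic energy in the gas phase. Next, set against B3LYP-D3(BJ)/def2-SVP, M06-2X/6-311+G(d,p)//B3LYP-D3(BJ)/def2-SVP raises the barrier, counted from the reactant at its lowest located minimum, by 2.7 kcal/mol, both in electronic energy in the gas phase.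

Where does the step lead, then? The step has a reaction energy in electronic energy between the minima at the two ends of the path at ωB97M-V/def2-TZVP//B3LYP-D3(BJ)/def2-SVP in the gas phase that comes to -1.2 kcal/mol. It also has a reaction energy in electronic energy between the minima at the two ends of the path at B3LYP-D3(BJ)/def2-SVP in the gas phase that comes to -5.0 kcal/mol.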